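`Br[C:5]([CH:8]=[CH2:4])=[CH2:9].O=C1C=CC(=O)[CH:7]=[C:2]1F`

The question is what the group on C2 does to the barrier and to the transition state of the fluoro reaction `Br[C:5]([CH:8]=[CH2:4])=[CH2:9].O=C1C=CC(=O)[CH:7]=[C:2]1F>>O=C1C=CC(=O)[C@H:7]2[CH2:9][C:5](Br)=[CH:8][CH2:4][C@@:2]12F` and its bromo counterpart.

As drawn, the diene `[CH2:4]=[CH:8][C:5](=[CH2:9])Br` carries bromine on C5, and the dienophile `O=C1C=CC(=O)[C:2](F)=[CH:7]1` carries fluorine on C2, next to a carbonyl carbon. The bromo member has `O=C1C=CC(=O)[C:2](Br)=[CH:7]1` in its place, with bromine on C2 and the same diene. C2 is an atom that gains a bond: C4-C2 forms there, and C9-C7 forms at C7, the other end of the same double bond. C2-C7 drops to a single bond, C4-C8 and C5-C9 drop to single bonds, and C8-C5 rises to a double bond. The reacting atoms form a ring of six atoms, endo in both members.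

The forecaster reasoned that the stronger inductive pull of fluorine would help the attack by the diene. It also thought that fluorine would ease the pyramidalization of C2 during bond formation. It expected the size of bromine to work against the approach of C4 to C2. The forecaster concluded that the fluoro member would have the lower barrier, and it guessed a size for the gap.

Energies are given in electronic energy at ωB97M-V/def2-TZVP//B3LYP-D3(BJ)/def2-SVP in the gas phase, unless something else is named, and a barrier is counted from the separated molecules. As to the order of the two members, the blind forecast that the fluoro member would have the lower barrier does not hold: the barrier in electronic energy above the separated molecules at ωB97M-V/def2-TZVP//B3LYP-D3(BJ)/def2-SVP in the gas phase for the bromo member, 14.1 kcal/mol, is lower than that for the fluoro member, 15.7 kcal/mol. The blind forecast of 2.0 kcal/mol for the gap by which the fluoro member would lie below the other, both barriers taken in electronic energy above the separated molecules at ωB97M-V/def2-TZVP//B3LYP-D3(BJ)/def2-SVP in the gas phase, came out 3.6 kcal/mol too large. In the calculation, the barrier in electronic energy above the separated molecules at ωB97M-V/def2-TZVP//B3LYP-D3(BJ)/def2-SVP in the gas phase of the fluoro member lies 1.6 kcal/mol above that of the bromo member.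

The halogen sits on C2. The bond to ask about next is C4-C2. C4-C2 at the transition state of the bromo member, 2.40 Å, is longer than that bond at the transition state of the fluoro member, 2.30 Å. At the other end of the dienophile stands C9-C7. C9-C7 at the transition state of the bromo member, 2.09 Å, is shorter than that bond at the transition state of the fluoro member, 2.16 Å.

Distances aside, the second measure is bond order. The bond orders are of Wiberg's kind, in the IAO basis, at B3LYP-D3(BJ)/def2-SVP. At the transition state of the bromo member, C4-C2 is less advanced than C9-C7. For the two forming bonds as a pair, the mean share of their change in bond order that the two forming bonds have made at the transition state of the bromo member, 36%, and that at the transition state of the fluoro member, 34%, are about the same. On how evenly the two bonds change, the synchronicity at the transition state of the fluoro member, 0.86, is larger than that at the transition state of the bromo member, 0.75. Along the path, the transition state is early in both members.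

The step ends at `O=C1C=CC(=O)[C@:2]2(F)[CH2:4][CH:8]=[C:5](Br)[CH2:9][C@H:7]12` for the fluoro member and `O=C1C=CC(=O)[C@:2]2(Br)[CH2:4][CH:8]=[C:5](Br)[CH2:9][C@H:7]12` for the bromo member, each with its halogen still on C2. The reaction energy in electronic energy between the separate, relaxed molecules of the two sides at ωB97M-V/def2-TZVP//B3LYP-D3(BJ)/def2-SVP in the gas phase for the bromo member, -47.2 kcal/mol, and that for the fluoro member, -46.8 kcal/mol, are about the same. For a second pair of barriers, the barrier in electronic energy above the separated molecules at B3LYP-D3(BJ)/def2-SVP in the gas phase for the bromo member, 7.2 kcal/mol, is lower than that for the fluoro member, 8.5 kcal/mol.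

Does the C4-C2 distance at the transition state go along with the barrier here?

In this pair the lower barrier in electronic energy above the separated molecules at ωB97M-V/def2-TZVP//B3LYP-D3(BJ)/def2-SVP in the gas phase goes with the longer C4-C2 distance at the transition state.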